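Student: How far does the barrier of this addition differ from one level of theory to the next?

Tutor: Begin with the bonds. In `C[CH:5]=[O:8].C/[CH:7]=[CH:2]\N>>C[C@H:5]1[O:8][C@@H:2](N)[C@H:7]1C` two bonds form: C5-C7 is a new bond between the carbonyl carbon of `C[CH:5]=[O:8]` and the methyl-bearing alkene carbon of `C/[CH:7]=[CH:2]\N`, and O8-C2 is a new bond between the carbonyl oxygen and the alkene carbon that carries the amino group. C2-C7 drops to a single bond, and C5-O8 drops to a single bond as well. The product `C[C@@H:7]1[C@H:2](N)[O:8][C@@H:5]1C` is drawn with one oxygen and three carbons in its ring. At the saddle point the reacting atoms C5, C7, C2 and O8 form a ring of four atoms.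

The saddle point and the minima on both sides of it were optimised at B3LYP-D3(BJ)/def2-SVP; every other level is a single point on those structures. Before any energy, the convention: the level is B3LYP-D3(BJ)/def2-SVP in the gas phase and the energies are given in electronic energy, unless something else is named; a barrier is counted from the separated molecules.

Two questions are open. What does leaving the geometry's own level do to the barrier, and how high is the barrier at each level?

The shifts come before the barriers. Staying with the same basis set, going from B3LYP-D3(BJ)/def2-SVP to B3LYP/def2-SVP//B3LYP-D3(BJ)/def2-SVP, in electronic energy in the gas phase, raises the barrier, counted from the separated molecules, by 5.7 kcal/mol. For the remaining level, going from B3LYP-D3(BJ)/def2-SVP to ωB97M-V/def2-TZVP//B3LYP-D3(BJ)/def2-SVP, in electronic energy in the gas phase, moves the barrier, counted from the separated molecules, by 0.5 kcal/mol, which counts as about the same.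

Now the barriers themselves, in the same order. At the geometry's own level the four-atom saddle point stands at a barrier of 31.4 kcal/mol in electronic energy above the separated molecules at B3LYP-D3(BJ)/def2-SVP in the gas phase. The calculation then gives a barrier of 37.1 kcal/mol in electronic energy above the separated molecules at B3LYP/def2-SVP//B3LYP-D3(BJ)/def2-SVP in the gas phase. The remaining single point comes out as a barrier of 30.9 kcal/mol in electronic energy above the separated molecules at ωB97M-V/def2-TZVP//B3LYP-D3(BJ)/def2-SVP in the gas phase.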